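`O[CH:3]1[CH:13]=[CH:2][NH:5][NH:12]1>>[H]/[N:5]=[NH+:12]\[CH-:3]O.[CH:2]#[CH:13]` is the first reaction and `C=[CH:9][O:4][C:6](=O)/[C:1](N)=[N:8]\[H]>>O=[C:6]=[O:4].N[C:1]#[N:8].C=[CH2:9]` is the second reaction. When the cleavage of a five-membered ring into ethyne and a three-atom fragment is set beside the breakup of a vinyl ester into carbon dioxide, cyanamide and ethene, how far apart do their barriers lie in electronic energy and in free energy, and whose is the higher?

Notes on the first reaction, structure by structure. The starting molecule `O[CH:3]1[CH:13]=[CH:2][NH:5][NH:12]1` is a five-membered ring. Going round it: C3, C13, C2, N5, N12, and back to C3. C3 carries a hydroxyl group and one hydrogen. C13 and C2 share the one double bond of the ring, and each has one hydrogen. N5 and N12 are neighbours joined by a single bond, each with one hydrogen. Hydrogen tally: one on oxygen, three on carbon, two on nitrogen, which makes six bonds to hydrogen.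

Two bonds break here. C3-C13 breaks. N5-C2 breaks. These are the ring bonds on either side of the pair C13 and C2, and the pair leaves as `[CH:2]#[CH:13]`, ethyne. C2-C13 is drawn double in the ring and triple in ethyne. What stays is `[H]/[N:5]=[NH+:12]\[CH-:3]O`, a chain of N5, N12 and C3 in a row, with the hydroxyl group still on C3. In that drawing N5 and N12 share a double bond, N12 carries a formal plus and C3 a formal minus, and the fragment is neutral overall. Every hydrogen sits on the same atom at the end as at the start. Nothing is joined at the end that was unjoined at the start.

Now the second reaction. The starting molecule `C=[CH:9][O:4][C:6](=O)/[C:1](N)=[N:8]\[H]` is an open chain. At one end is a vinyl group: C9 and a terminal methylene carbon, double-bonded to each other. C9 is bonded to O4, the ester oxygen. O4 is bonded to C6, the carbonyl carbon, which has its own double-bonded oxygen. C6 is bonded to C1, and C1 bears an amino group and a double bond to N8. N8 carries H8. Hydrogen tally: three on the vinyl group, two on the amino group, and H8, again six bonds to hydrogen.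

Three bonds break and one forms. N8-H8 breaks and C9-H8 forms, which takes the hydrogen from nitrogen to carbon. C9-O4 breaks. C6-C1 breaks. C6-O4 rises to a double bond, and the result is carbon dioxide, `O=[C:6]=[O:4]`. C1-N8 is drawn double at the start and triple in cyanamide, `N[C:1]#[N:8]`. C9 with the former H8 and the methylene end makes ethene, `C=[CH2:9]`. At the transition state the reacting atoms form a ring of six atoms: C9, O4, C6, C1, N8 and H8.

Side by side, read off the drawings. Each starts from one neutral molecule that falls apart. Each sets free a two-carbon hydrocarbon. One starts as a ring and gives two fragments, one of them drawn with formal charges. The other starts as a chain and gives three fragments, all drawn without charges. In one all hydrogens stay put, in the other one hydrogen changes its partner. Sorting the two by what the drawings show, one or more of the bonds that form or break in the second reaction end at a hydrogen atom, in the first reaction none does; both start from one molecule and end as more than one.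

Each barrier is counted from the minimum at the reactant end of the path; all stand at ωB97M-V/def2-TZVP on geometries from B3LYP-D3(BJ)/def2-SVP in the gas phase. Zero-point and thermal terms come from a frequency calculation at B3LYP-D3(BJ)/def2-SVP, at 298.15 K. From electronic energy to free energy, the first reaction's barrier in kcal/mol reads 81.7 (electronic energy), 77.6 (zero-point energy added), 78.2 (enthalpy), 77.1 (free energy, harmonic, 1 atm), 77.1 (free energy, low modes after Grimme, 1 M). For the second reaction, in kcal/mol: 81.9 in electronic energy, 75.7 with zero-point energy, 75.8 as an enthalpy, 75.7 as a free energy (harmonic, 1 atm), 75.6 as a free energy (low modes after Grimme, 1 M). Moving the standard state from 1 atm to 1 M leaves both free-energy barriers as they are: in each reaction one species goes in and one saddle point comes out. The low modes' treatment after Grimme moves the first reaction's barrier by 0.0 and the second's by -0.1 kcal/mol in the last step, apart from the standard state.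

For the ring cleavage and the ester breakup side by side, adding zero-point energy moves the second reaction's barrier by -6.2 and the first reaction's by -4.1 kcal/mol: the second reaction's step is the lower by 2.1 kcal/mol. Counting bonds to hydrogen off the drawings gives six in each starting molecule, and above 2,500 cm-1 the first reaction has six modes in the reactant and six at the saddle point, the second six and five; in both the first count equals the number of bonds to hydrogen atoms. The bond N8-H8 breaks on the way to ethene, and in the calculation of the two zero-point steps the modes above 2,500 cm-1 give +0.5 in the first reaction and -5.2 kcal/mol in the second, 5.7 kcal/mol apart, the lower in the second reaction; all other modes together give -4.6 in the first and -1.0 kcal/mol in the second. Looking beyond these two molecules, as in 78 of 100 pairs of this kind, the reaction with a hydrogen among the atoms whose bonds form or break has the lower zero-point step. The modes above 2,500 cm-1 are the stretches of the bonds to hydrogen; in the second reaction the hydrogen whose bond breaks has no such stretch at the saddle point, and that stretch's zero-point energy comes off the barrier. Placed among other one-molecule reactions that move heavy atoms alone, the first reaction's zero-point step, -4.1 kcal/mol, lies below the first tenth of the 5,257 reactions from one molecule with no hydrogen among the atoms whose bonds form or break: median -1.9, first and last tenth -3.3 and -0.8 kcal/mol. Among its own relatives, the hydrogen shifts from nitrogen to carbon, the second reaction's zero-point step, -6.2 kcal/mol, lies below the first tenth of the 268 reactions from one molecule, where a hydrogen goes from nitrogen to carbon: median -3.8, first and last tenth -5.5 and -2.9 kcal/mol. Back to the opening question on the ring cleavage and the ester breakup: the two barriers, within 1.0 kcal/mol of each other in electronic energy, lie 1.5 kcal/mol apart in free energy (low modes after Grimme, 1 M), the first reaction's the higher.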